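`C[C:9]1(C)[C:8](=O)[O:1][C@@H:2]1c1ccncc1>>C[C:9](C)=[CH:2]c1ccncc1.O=[C:8]=[O:1]`

`CC(C)(C)[C@@H:2]1[O:1][C:8](=O)[C:9]1(C)C>>CC(C)(C)[CH:2]=[C:9](C)C.O=[C:8]=[O:1]`

Read from left to right, both reactions drawn here are of one class: each is a loss of carbon dioxide from a beta-lactone ([2+2] cycloreversion to an alkene).

The single change between the two structures is the group on C2: a pyridine ring in the 4-pyridyl member, a tert-butyl group in the tert-butyl member. Each reactant is a four-membered lactone, its ring made of one oxygen and three carbons. In both, the ring oxygen O1 is bonded to the carbonyl carbon C8 and to C2, while C9, which carries two methyl groups, joins C8 to C2. Besides the varied group, C2 carries one hydrogen. In both reactions the ring opens at two opposite bonds: C9-C8 breaks and C2-O1 breaks. No bond forms between atoms that are unbonded in the reactant. Of the two ring bonds that stay, C9-C2 rises to a double bond and O1-C8 rises to a double bond. The varied group thus stands directly on a reacting atom, C2, which loses its bond to O1. It is attached through the ring carbon opposite the pyridine nitrogen in the 4-pyridyl member and through a quaternary carbon in the tert-butyl member. The products are carbon dioxide, which holds C8 and O1, and an alkene with two methyl groups on C9 and the varied group and a hydrogen on C2.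

At 1.0 kcal/mol or less a gap counts as too close to call; each structure is the one optimised in the gas phase, and the solvent model is laid on it by a single point; either member's barrier starts from the reactant at its lowest located minimum; the kind of energy and the level stay the same throughout: electronic energy, at B3LYP-D3(BJ)/def2-SVP. In the gas phase one finds a barrier of 39.3 kcal/mol for the 4-pyridyl member and of 36.1 kcal/mol for the tert-butyl member, a gap of 3.2 kcal/mol with the tert-butyl member as the lower. The 4-pyridyl member's barrier stands at 36.5 kcal/mol and the tert-butyl member's at 33.2 kcal/mol in a conductor-like polarizable continuum model of acetonitrile; between the two lies a gap of 3.3 kcal/mol, the tert-butyl member being the lower. With the change of medium the 4-pyridyl member's barrier moves by -2.8 kcal/mol and the tert-butyl member's by -2.9 kcal/mol; the gap, the tert-butyl member's barrier less the 4-pyridyl member's, goes from -3.2 kcal/mol to -3.3 kcal/mol: a move of 0.1 kcal/mol. Taking the counted pairs of the class together, 196 pairs of 106 reactions, the sizes of the moves have these medians: 4.3 kcal/mol for a barrier, 1.4 kcal/mol for a gap; for eight of ten gaps the move is 3.1 kcal/mol or less; 151 of the pairs have a gap that is called in the gas phase: in the conductor-like model of acetonitrile the order is kept in 140 of these, turned round in none and too close to call in 11; this pair is one of those counted. With a further pair of the class in view, what the gap is in the gas phase serves as the estimate in the conductor-like model of acetonitrile, and 3.1 kcal/mol is what eight of ten keep within; against a gap's 1.4 kcal/mol, a barrier's own median move is 4.3 kcal/mol: twice as much or more; none of these numbers says how accurate the continuum model is. The gap of this pair moves by 0.1 kcal/mol, which lies within the 3.1 kcal/mol of eight in ten; and the order stands: the lower barrier is the tert-butyl member's in the gas phase and in the conductor-like model of acetonitrile.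

How often such an estimate holds was counted on some computed cases of the class; for further cases it may hold less often.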